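`c1cc2c(c3c(c4c(c5c3C(=O)NC5=O)c3ccccc3[n:7]c4)[nH]2)cc1.C[CH2:2][Br:6]`

How high is the barrier of this step, and which number should I quote for it?

The bonds to make and break are N7-C2 and C2-Br6, labelled in the reaction as drawn: `c1cc2c(c3c(c4c(c5c3C(=O)NC5=O)c3ccccc3[n:7]c4)[nH]2)cc1.C[CH2:2][Br:6]>>O=C1c2c(c3c4ccccc4[nH]c3c3c[n+:7](c4ccccc4c32)[CH2:2]C)C(N1)=O.[Br-:6]`. N7-C2 forms and C2-Br6 breaks. Read the two sides slowly. C2 is the methylene carbon of the bromoethane, bonded to a methyl carbon and to Br6. The substrate holds three nitrogens: N7, a ring nitrogen bearing no hydrogen; a second ring nitrogen with its hydrogen; and a third between two carbonyl groups. In the product N7 carries C2 and a formal positive charge, and Br6 stands alone as the bromide anion. Two neutral molecules give two ions.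

What happens here is an SN2 attack on an alkyl halide by the ring nitrogen of a pyridine-type heteroarene.

What stands open? How high does the saddle point lie? In which kind of energy is that height given, and from which zero? Does a change of either one move the number?

We fix a convention now: values are gas-phase electronic energy, counted from the separated molecules, save where noted. Both energies and geometries were obtained with OrbMol v2, a neural network potential. For this step the computation finds a barrier of 29.4 kcal/mol, in electronic energy, above the separate molecules. That is one correct number, and the same saddle point carries others. The path started from one initial conformer.

Turn now to the kind of energy. In the treatment of low modes after Grimme, each vibration's entropy lies between that of a harmonic oscillator and that of a free rotor, the softer the vibration, the closer to the rotor, while zero-point energy and enthalpy stay harmonic. The barrier measured from the separate molecules rises by 13.8 kcal/mol as free energy (298 K, 1 atm, Grimme's treatment of low modes) takes the place of electronic energy. The saddle point then carries a barrier of 43.2 kcal/mol, in free energy, above the separate molecules.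

Next, the zero itself. From where is the barrier counted? With two partners, two zeros offer themselves. The electronic barrier is 3.1 kcal/mol higher from the partners' complex than from the isolated molecules. Here this step has a barrier of 32.5 kcal/mol, in electronic energy, above the complex of both partners. Its counterpart is a barrier of 34.9 kcal/mol, in free energy, above the complex of both partners. The potential was built to copy ωB97M-V/def2-TZVPD.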